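One group is swapped and nothing else. In `[CH2:2]=[CH:4]/[CH:8]=[CH:7]\[CH2:3][Si](C)(C)C` a trimethylsilyl group sits on C3; in `[CH2:2]=[CH:4]/[CH:8]=[CH:7]\[CH2:3]OC` a methoxy group takes that place. C3 is a reacting atom: it carries H3, the hydrogen that travels to the other end of the diene. The whole step for the silyl compound is `C[Si](C)(C)[CH2:3]/[CH:7]=[CH:8]\[CH:4]=[CH2:2]>>C[Si](C)(C)/[CH:3]=[CH:7]/[CH:8]=[CH:4]\[CH3:2]`.

Reading it off the drawing, H3-C3 breaks and H3-C2 forms, while the double bonds move over along the carbon chain between the two ends. C3-C7 and C4-C8 rise to double bonds, and C7-C8 and C4-C2 drop to single bonds. The varied group therefore stands directly on the carbon that gives up its hydrogen, and in the product it ends up attached to a new double bond.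

What does the swap do to the height of the barrier? Does the hydrogen sit at a different spot between C3 and C2 at the saddle point? Where does each step end in energy?

For the energies, the level is ωB97M-V/def2-TZVP//B3LYP-D3(BJ)/def2-SVP in the gas phase and the energies are given in electronic energy, unless something else is named; a barrier is counted from the reactant at its lowest located minimum. On the barrier, the computed result is that from the methoxy member to the trimethylsilyl member the barrier in electronic energy above the reactant at its lowest located minimum at ωB97M-V/def2-TZVP//B3LYP-D3(BJ)/def2-SVP in the gas phase goes up by 4.8 kcal/mol, from 35.6 kcal/mol to 40.4 kcal/mol.

Now the transition states. Here by bond order is meant the Wiberg bond order in the IAO basis, at B3LYP-D3(BJ)/def2-SVP. The group stands on C3. The bond to ask about at the start is H3-C3, set against the new bond H3-C2. For the silyl compound, H3-C2 at the transition state of the trimethylsilyl member, 1.46 Å, and H3-C3, 1.43 Å, are about the same, and H3-C3 and H3-C2 are about equally far along at the transition state of the trimethylsilyl member. Turning to the methoxy compound, H3-C2 at the transition state of the methoxy member, 1.46 Å, is longer than H3-C3, 1.41 Å, and H3-C3 and H3-C2 are about equally far along at the transition state of the methoxy member. Setting the two saddle points side by side, the two members are about the same in the H3-C2 distance, the H3-C3 distance, the mean share of their change in bond order that the two forming and breaking bonds have made and the synchronicity, all at the transition state. As for the place of the saddle point along the path, the transition state is central in both members.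

That leaves the end of the step, where the group on C3 is attached to the new double bond C3-C7. In the calculation, the reaction energy in electronic energy between the separate, relaxed molecules of the two sides at ωB97M-V/def2-TZVP//B3LYP-D3(BJ)/def2-SVP in the gas phase for the trimethylsilyl member, -0.3 kcal/mol, is higher than that for the methoxy member, -7.8 kcal/mol.

One check remains for a reader who wants to see how the two barriers look with the method used for the geometries themselves: the barrier in electronic energy above the reactant at its lowest located minimum at B3LYP-D3(BJ)/def2-SVP in the gas phase for the trimethylsilyl member, 37.1 kcal/mol, is higher than that for the methoxy member, 31.2 kcal/mol.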